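`C=C[N:7]=[N+:2]=[N-:4].c1ccc(C[C:6]#[CH:8])nc1>>C=C[n:7]1[n:2][n:4][cH:8][c:6]1Cc1ccccn1`

`C=C[N:7]=[N+:2]=[N-:4].COC(=O)CC[C:6]#[CH:8]>>C=C[n:7]1[n:2][n:4][cH:8][c:6]1CCC(=O)OC`

The pair shown is made of two reactions of a single class: each time, from left to right as drawn, a 1,3-dipolar cycloaddition of an azide to an alkyne.

A single group separates the two reactions: the 2-pyridyl member carries a 2-pyridyl ring at the place where the (methoxycarbonyl)methyl member carries a (methoxycarbonyl)methyl group. On the left-hand side of each reaction stand two molecules: the vinyl azide, with its chain of N7, N2 and N4, and a terminal alkyne, with C6 triple-bonded to C8. On the right-hand side stands one molecule, built on a five-membered ring of N7, N2, N4, C8 and C6. That ring holds two bonds absent from the left-hand side: N7-C6 and N4-C8. The triple bond drawn between C6 and C8 and the double bond drawn between N7 and N2 are gone; each pair of atoms stays joined by a ring bond. In the alkyne of each member a methylene carbon stands on C6, and the changed group stands on that methylene carbon. The group is thus one carbon away from C6, an atom whose bonds change, and is attached to no labelled atom. On the right-hand side, too, the methylene carbon is on ring atom C6, with the changed group on it.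

Either member's reaction energy is a difference between the separate, relaxed molecules of the two sides: right-hand side less left-hand side; lower means more negative or less positive, and a lower member is named only where the two differ by more than 1.0 kcal/mol; the four numbers rest on the structures optimised in the gas phase; neither the kind of energy nor the level changes: each number is an electronic reaction energy at B3LYP-D3(BJ)/def2-SVP.

In the gas phase the reaction energy of the 2-pyridyl member is -73.5 kcal/mol and that of the (methoxycarbonyl)methyl member -72.8 kcal/mol: too close to call, the difference being 0.7 kcal/mol.

In a conductor-like polarizable continuum model of acetonitrile the 2-pyridyl member shows a reaction energy of -75.3 kcal/mol, the (methoxycarbonyl)methyl member one of -74.2 kcal/mol, so that the 2-pyridyl member lies 1.1 kcal/mol lower.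

On paper, the (methoxycarbonyl)methyl member's reaction forwards and the 2-pyridyl member's backwards add up to an exchange, whose energy is the (methoxycarbonyl)methyl member's reaction energy less the 2-pyridyl member's.

The step from the gas phase to the conductor-like model of acetonitrile changes the reaction energy of the 2-pyridyl member by -1.8 kcal/mol and that of the (methoxycarbonyl)methyl member by -1.4 kcal/mol; the difference between the two changes by 0.4 kcal/mol, from +0.7 kcal/mol to +1.1 kcal/mol.

Within the class (420 counted pairs from 327 reactions), 0.4 kcal/mol is the median size of a difference's change, 1.2 kcal/mol that of a reaction energy's shift; in eight pairs out of ten the change is 1.0 kcal/mol or less; ranking is possible in the gas phase for 264 pairs: in the conductor-like model of acetonitrile the ranking comes out the same in 215, opposite in 1, too close to call in 48; the pairs counted for the class include this pair.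

For a pair of the class that was not counted, estimate the difference in the conductor-like model of acetonitrile by the one in the gas phase; eight times out of ten the two lie within 1.0 kcal/mol; the ranking is kept in 215 of 264 ranked pairs; a difference changes by 0.4 kcal/mol in the median, a reaction energy on its own shifts by 1.2 kcal/mol: at least twice as much; whether the continuum model is right in itself, these counts do not say.

For this pair the rule is off by 0.4 kcal/mol, a miss within the 1.0 kcal/mol that covers eight pairs in ten; and a ranking is possible in the conductor-like model of acetonitrile (the 2-pyridyl member lower) but not in the gas phase.

How often such an estimate holds was counted on some computed cases of the class; for further cases it may hold less often.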